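`CS(=O)(=O)O[B:1](OS(C)(=O)=O)[CH2:5][C:3](C)=[O:7]`

B1-O7 has to be made and B1-C5 has to be broken in `CS(=O)(=O)O[B:1](OS(C)(=O)=O)[CH2:5][C:3](C)=[O:7]>>CS(=O)(=O)O[B:1](OS(C)(=O)=O)[O:7][C:3](C)=[CH2:5]`. The step drawn here, read from left to right, is a 1,3-shift of boron from carbon to oxygen in an alpha-boryl ketone. The reactant is a neutral, acyclic molecule, and its reacting atoms lie along one chain: B1, C5, C3, O7, in that sequence. B1 is three-coordinate. It bears C5 and two methanesulfonate groups, each joined to boron through one of its oxygen atoms. In each of these groups a sulfur atom carries a methyl group and two further oxygen atoms. C5 is a methylene carbon with two hydrogens, placed between B1 and C3. C3 is a carbonyl carbon: it carries a methyl group, is singly bonded to C5 and is doubly bonded to O7. O7 is terminal, bonded to C3 alone. B1 and O7 are therefore the two ends of the chain, and the new bond B1-O7 joins them. The two methanesulfonate groups and the methyl group on C3 stand on the same atoms on both sides of the arrow, and the two hydrogens stay on C5. The change is confined to four bonds: one forms, one breaks, and two change order. B1-C5 breaks, which takes the carbon substituent off boron. C3-O7 drops to a single bond, and C5-C3 rises to a double bond. In the product, `[CH2:5]=[C:3](C)[O:7][B:1](OS(C)(=O)=O)OS(C)(=O)=O`, boron bears three oxygen atoms, O7 bridges B1 and C3, and C5 is a terminal methylene carbon. Geometries from B3LYP-D3(BJ)/def2-SVP; on them electronic energies in the gas phase, barriers from the reactant at its lowest located minimum. At B3LYP-D3(BJ)/def2-SVP this step's barrier is 16.2 kcal/mol, at B3LYP-D3(BJ)/def2-TZVP 16.9 kcal/mol: a move by +0.7 kcal/mol. That move has a median of +1.4 kcal/mol in its class (41 steps computed alike) and runs from +0.7 kcal/mol to +1.7 kcal/mol in eight of ten: this step lies at the lower edge of that span. A next step of this class computed alike: its barrier at B3LYP-D3(BJ)/def2-SVP plus the class's median, give or take 0.7 kcal/mol, is what to expect at B3LYP-D3(BJ)/def2-TZVP: it held in eight of ten or more of these steps. This step's own sum, 17.6 kcal/mol, misses its barrier at B3LYP-D3(BJ)/def2-TZVP by 0.7 kcal/mol: within the allowance; without the median added the miss is 0.7 kcal/mol; this step is one of the 41 steps counted.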